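In `CC(=O)O/[C:7](=[CH:5]/[C:9](C)=[O:3])[CH3:1]` an acetate group sits on C7, next to the methyl carbon C1, and a second methyl group sits on the ketone carbon C9. C5, the carbon linking C7 to C9, bears one hydrogen. The right side of the step is a dienol, `CC(=O)O[C:7](/[CH:5]=[C:9](/C)[OH:3])=[CH2:1]`. The step drawn here, read from left to right, is a [1,5] sigmatropic shift of hydrogen from a methyl group, cis to the carbonyl group, to the oxygen of an enone or enal, giving a dienol. On the left, H1 belongs to the methyl carbon C1, and the carbonyl oxygen O3 bears no hydrogen. On the right, the former H1 sits on O3, now a hydroxyl oxygen, and C1 is a terminal methylene carbon. The new bond on the product side is H1-O3, and the bond that is gone is H1-C1. The hydrogen count at C1 goes from three to two, and at O3 from none to one. Five heavy atoms make up the route from the carbon that gives up H1 to the oxygen that takes it: C1, C7, C5, C9 and O3. Along that route, C1-C7 rises to a double bond and C7-C5 drops to a single bond. C5-C9 rises to a double bond, and C9-O3 drops to a single bond. The ketone of the left side has no counterpart on the right, where the dienol has C7-C5 as the single bond linking its two carbon-carbon double bonds. The two reaction energies told here are taken between the reactant and the product, each at its lowest located minimum, as the product side's energy less the reactant side's; geometries, harmonic frequencies and energies are all computed at B3LYP-D3(BJ)/def2-SVP in the gas phase; the class is one in which one molecule becomes another; 298.15 K, every species an ideal gas at 1 atm. In electronic energy the reaction energy is 9.4 kcal/mol, in free energy 10.8 kcal/mol: this step's correction comes to +1.4 kcal/mol. The number of molecules stays the same, so translation and nearly all rotation carry over: the entropy term alone comes to +1.0 kcal/mol; zero-point energy and thermal enthalpy make up the other +0.4 kcal/mol of the correction. For the 14,077 computed steps of whatever class in which one molecule becomes another, the largest with 26 non-hydrogen atoms, 0.0 kcal/mol is the median correction, and from -1.7 kcal/mol to +2.8 kcal/mol lie four in five; without a class to go by, the estimate is the electronic reaction energy itself, give or take 2.8 kcal/mol. Among 153 counted steps of this class the median correction is +1.3 kcal/mol; +0.9 kcal/mol to +1.9 kcal/mol holds four in five; this step's own correction lies inside that range. On a further step of the class the estimate of the reaction energy in free energy is its electronic reaction energy plus 1.3 kcal/mol, give or take 0.6 kcal/mol, that range's farthest reach from its median; such a margin covers the correction alone and says nothing of how accurate either reaction energy is. Worked on this step, the rule by the count of molecules keeps 9.4 kcal/mol; computed: 10.8 kcal/mol; 1.4 kcal/mol apart, inside the count's margin of 2.8 kcal/mol. The class's rule yields 9.4 kcal/mol plus 1.3 kcal/mol, that is 10.7 kcal/mol, and leaves 0.1 kcal/mol to the computed 10.8 kcal/mol: inside the class's margin of 0.6 kcal/mol; of the two the class's rule lands nearer.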